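`CC[C:6]([CH:5]=[CH2:8])=[CH2:2].C=CC(=O)[CH:9]=[CH2:1]`

An ethyl group sits on C6 and a carbonyl group sits on C9 in `CC[C:6]([CH:5]=[CH2:8])=[CH2:2].C=CC(=O)[CH:9]=[CH2:1]>>C=CC(=O)[C@H:9]1[CH2:2][C:6](CC)=[CH:5][CH2:8][CH2:1]1`. C6 is bonded to both C2 and C5, while C9 is double-bonded to C1. The carbonyl carbon also bears a second vinyl arm, which stays untouched in the product.

As drawn, from left to right, this step is a Diels-Alder reaction.

What changes in the bonds? C8-C1 and C2-C9 form, C5-C6 rises to a double bond, and C8-C5, C6-C2 and C1-C9 each drop to a single bond. The product holds a ring of six atoms.

What should that cost? The forecaster reasoned that the carbonyl would pull electron density out of C9-C1 and that the ethyl group would push electron density into the diene. It thought the second vinyl arm would dilute that pull a little. The forecaster judged the placing of C9 relative to C6 to be the less favoured orientation, which should keep the barrier above the best one for this pair. The forecaster reasoned that trading pi bonds for sigma bonds should make the step run downhill.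

How high is the barrier? Energies are given in electronic energy at ωB97M-V/def2-TZVP//B3LYP-D3(BJ)/def2-SVP in the gas phase and a barrier is counted from the separated molecules, unless something else is named. The calculation arrives at a 13.6 kcal/mol barrier above the separated molecules, in electronic energy at ωB97M-V/def2-TZVP//B3LYP-D3(BJ)/def2-SVP in the gas phase. The blind forecast of 18.0 kcal/mol for the barrier in electronic energy above the separated molecules at ωB97M-V/def2-TZVP//B3LYP-D3(BJ)/def2-SVP in the gas phase lies 4.4 kcal/mol over the calculated value.

What happens to that number with each kind of energy? Zero-point motion brings a 15.2 kcal/mol barrier above the separated molecules, in electronic energy with zero-point energy at ωB97M-V/def2-TZVP//B3LYP-D3(BJ)/def2-SVP in the gas phase. Enthalpy comes next, with a 14.5 kcal/mol barrier above the separated molecules, in enthalpy at ωB97M-V/def2-TZVP//B3LYP-D3(BJ)/def2-SVP in the gas phase. The free energy step shows a 27.8 kcal/mol barrier above the separated molecules, in free energy (harmonic, 1 atm) at ωB97M-V/def2-TZVP//B3LYP-D3(BJ)/def2-SVP in the gas phase.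

The treatment of low modes after Grimme places each vibration's entropy between that of a harmonic oscillator and that of a free rotor, the softer vibration lying closer to the rotor, while zero-point energy and enthalpy stay harmonic. That treatment yields a 28.7 kcal/mol barrier above the separated molecules, in free energy (low modes after Grimme, 1 atm) at ωB97M-V/def2-TZVP//B3LYP-D3(BJ)/def2-SVP in the gas phase. A change of standard state yields a 25.9 kcal/mol barrier above the separated molecules, in free energy (harmonic, 1 M) at ωB97M-V/def2-TZVP//B3LYP-D3(BJ)/def2-SVP in the gas phase, and with the low modes after Grimme, a 26.8 kcal/mol barrier above the separated molecules, in free energy (low modes after Grimme, 1 M) at ωB97M-V/def2-TZVP//B3LYP-D3(BJ)/def2-SVP in the gas phase.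

What do other levels make of the same structures? On the geometries optimised at B3LYP-D3(BJ)/def2-SVP, the saddle point's and those of the minima on both sides, the barrier in electronic energy above the separated molecules in the gas phase comes to 6.3 kcal/mol at B3LYP-D3(BJ)/def2-SVP, 5.6 kcal/mol at B3LYP-D3(BJ)/6-31G(d), 11.0 kcal/mol at M06-2X/6-311+G(d,p), 10.8 kcal/mol at ωB97X-D/def2-SVP and 13.6 kcal/mol at ωB97M-V/def2-TZVP. Going from B3LYP-D3(BJ)/def2-SVP to B3LYP-D3(BJ)/6-31G(d)//B3LYP-D3(BJ)/def2-SVP, in electronic energy in the gas phase, moves the barrier, counted from the separated molecules, by 0.7 kcal/mol: the two values count as about the same. In the same comparison, going from B3LYP-D3(BJ)/def2-SVP to M06-2X/6-311+G(d,p)//B3LYP-D3(BJ)/def2-SVP, in electronic energy in the gas phase, raises the barrier, counted from the separated molecules, by 4.7 kcal/mol. Likewise, going from B3LYP-D3(BJ)/def2-SVP to ωB97X-D/def2-SVP//B3LYP-D3(BJ)/def2-SVP, in electronic energy in the gas phase, raises the barrier, counted from the separated molecules, by 4.5 kcal/mol.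

Where does the step lead? The path shows a reaction energy of -37.3 kcal/mol between the minima at the two ends of the path, in electronic energy at B3LYP-D3(BJ)/def2-SVP in the gas phase. It also has a reaction energy of -39.2 kcal/mol between the minima at the two ends of the path, in electronic energy at ωB97M-V/def2-TZVP//B3LYP-D3(BJ)/def2-SVP in the gas phase. The calculation finds a reaction energy of -47.1 kcal/mol between the separate, relaxed molecules of the two sides, in electronic energy at ωB97M-V/def2-TZVP//B3LYP-D3(BJ)/def2-SVP in the gas phase. The blind forecast of -39.0 kcal/mol for the reaction energy in electronic energy between the separate, relaxed molecules of the two sides at ωB97M-V/def2-TZVP//B3LYP-D3(BJ)/def2-SVP in the gas phase lies 8.1 kcal/mol over the calculated value.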